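Two substituents sit on the reacting atoms in `O=[N+]([O-])c1ccc(-[n:7]2[n:9][n:4][c:3](C(F)(F)F)[n:1]2)cc1>>O=[N+]([O-])c1ccc([N-:7][N+:1]#[C:3]C(F)(F)F)cc1.[N:9]#[N:4]`. As drawn, from left to right, this step is a loss of dinitrogen from a 2,5-disubstituted tetrazole to a nitrile imine.

What does the ring of the reactant, `O=[N+]([O-])c1ccc(-[n:7]2[n:9][n:4][c:3](C(F)(F)F)[n:1]2)cc1`, consist of? It is a five-membered ring of four nitrogens and one carbon. Going round it from the substituted nitrogen, the atoms run N7, N9, N4, C3, N1 and back to N7.

What does each ring atom carry? N7 bears the aryl group, a benzene ring with a nitro group para to N7. C3 bears the trifluoromethyl group and is bonded to N4 and N1 in the ring. N9, N4 and N1 carry no substituent: each is bonded to its two ring neighbours alone. The ring atoms carry no formal charge as drawn; the formal charges of the reactant stand on the nitro group.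

Which bonds change? Two ring bonds break, C3-N4 and N7-N9. These are the two bonds that flank N9-N4, so the pair N9 and N4 leaves the ring as one piece, and N7, N1 and C3 remain joined as an open chain.

What is new in the products? N9 and N4 are now dinitrogen, `N#N`, with a triple bond between them and no other partner. The other product is `O=[N+]([O-])c1ccc([N-:7][N+:1]#[C:3]C(F)(F)F)cc1`. In it C3-N1 is drawn as a triple bond, C3 bears the trifluoromethyl group, N1 carries a formal positive charge, and N7 carries a formal negative charge beside its aryl group.

Barriers from the reactant at its lowest located minimum, in electronic energy, in the gas phase, on geometries optimised at B3LYP-D3(BJ)/def2-SVP. At B3LYP/def2-SVP this step's barrier is 37.8 kcal/mol, at B3LYP-D3(BJ)/def2-SVP 38.1 kcal/mol: a move by +0.3 kcal/mol. Among the 125 steps of its class computed alike the median move is 0.0 kcal/mol; between -0.5 kcal/mol and +0.2 kcal/mol lie eight of ten: this step lies over the upper end of that span. The class's median move, 0.0 kcal/mol, is small: what counts on a next step of this class computed alike is the allowance: the barrier at B3LYP/def2-SVP with the median added came within 0.5 kcal/mol of the barrier at B3LYP-D3(BJ)/def2-SVP in eight of ten or more of these steps. For this step the sum is 37.8 kcal/mol and the barrier at B3LYP-D3(BJ)/def2-SVP 38.1 kcal/mol: 0.3 kcal/mol apart, within the allowance.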